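Take a look at the groups around the reacting atoms in this reaction: `CS[C:4](=[S:9])[O:8][CH2:7][C@@H:5](C)c1ccc(F)cc1>>CS[C:4]([SH:9])=[O:8].C[C:5](c1ccc(F)cc1)=[CH2:7]`. The step drawn here, read from left to right, is a Chugaev elimination. What sits on C5? You find a methyl group, a phenyl ring with a fluorine atom para to C5, the hydrogen H5 and the methylene carbon C7. C5 is a stereocentre in the reactant. And what stands next to it? C7 carries two hydrogens and O8, and O8 is bonded to C4. What does C4 bear? It has O8, a methylthio group and a double bond to S9. The reactant is one molecule, and you can read the chain of reacting atoms straight off it: H5, C5, C7, O8, C4, S9.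

Which bonds change? H5-S9 forms, a new bond between the sulfur atom and the hydrogen that C5 carried. H5-C5 breaks, and C7-O8 breaks as well. C5-C7 rises to a double bond. O8-C4 rises to a double bond, and C4-S9 drops to a single bond. At the saddle point the reacting atoms form a ring of six atoms.

What comes away? You get two molecules: an alkene, whose C5 now bears no hydrogen, and a carbonyl compound, whose S9 now bears the former H5.

Both barriers are electronic energies in the gas phase, counted from the reactant at its lowest located minimum, on geometries from B3LYP-D3(BJ)/def2-SVP. This step's barrier is 38.3 kcal/mol at B3LYP/def2-SVP and 39.0 kcal/mol at B3LYP-D3(BJ)/def2-SVP: it moves by +0.7 kcal/mol. For that change the class's median is -0.4 kcal/mol over 105 steps computed alike; eight of ten lie between -1.7 kcal/mol and +0.7 kcal/mol; this step lies at the upper edge of that span. The class's median move is small, -0.4 kcal/mol, so it is the allowance that counts; take the barrier at B3LYP/def2-SVP of a next step computed alike and add the median of its class; the barrier at B3LYP-D3(BJ)/def2-SVP should lie within 1.3 kcal/mol of that: of the steps counted, eight of ten or more bear that out. If nothing is added, this step's barrier at B3LYP/def2-SVP is 0.7 kcal/mol off the one at B3LYP-D3(BJ)/def2-SVP; once the median is added the distance is 1.1 kcal/mol (the sum: 37.9 kcal/mol): within the allowance; for this one step adding the median widens the miss. The 105 steps counted do not include this step.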